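The bonds to be made and broken are read off the labelled atoms of `O=[C:4]=[CH:7]Br.FC(F)(F)[CH:2]=[O:1]>>O=[C:4]1[C@H:7](Br)[C@H:2](C(F)(F)F)[O:1]1`. As drawn, from left to right, this step is a [2+2] cycloaddition of a ketene with a carbonyl compound to a beta-lactone. The ketene is bromoketene. Its unlabelled oxygen is doubly bonded to C4, and C4 is doubly bonded to C7. C4 bears nothing beyond these two double bonds, while C7 carries one hydrogen and one bromine. The carbonyl compound is trifluoroacetaldehyde. C2 is its aldehyde carbon, with one hydrogen and the trifluoromethyl group on it, and O1 is its carbonyl oxygen, doubly bonded to C2 and bearing nothing else. Two bonds form, each linking an atom of one molecule to an atom of the other. C7-C2 forms between the bromine-bearing carbon of the ketene and the aldehyde carbon. C4-O1 forms between the central carbon of the ketene and the aldehyde oxygen. Two double bonds drop to single bonds: C7-C4 in the ketene and C2-O1 in the aldehyde. The terminal oxygen of the ketene keeps its double bond on both sides of the arrow, and the bromine, the trifluoromethyl group and the two hydrogens stay on the carbons that held them. The product has one new four-membered ring, made of three carbons and one oxygen. In that ring, C4 is a carbonyl carbon bonded to O1, and C7 and C2 are stereocentres, drawn as one stereoisomer, with bromine on C7 and the trifluoromethyl group on C2.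

Electronic energies in the gas phase, barriers from the separated molecules; both levels on geometries from B3LYP-D3(BJ)/def2-SVP. From B3LYP-D3(BJ)/def2-SVP to B3LYP-D3(BJ)/def2-TZVP this step's barrier goes from 13.4 kcal/mol to 16.0 kcal/mol: by +2.6 kcal/mol. The class's own record, 357 steps computed alike: a median move of +3.0 kcal/mol, eight of ten from +2.2 kcal/mol to +4.1 kcal/mol: this step lies inside that span. A next step of this class computed alike: its barrier at B3LYP-D3(BJ)/def2-SVP plus the class's median, give or take 1.1 kcal/mol, is what to expect at B3LYP-D3(BJ)/def2-TZVP: it held in eight of ten or more of these steps. This step's own sum, 16.4 kcal/mol, misses its barrier at B3LYP-D3(BJ)/def2-TZVP by 0.4 kcal/mol: within the allowance.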